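I start from the bonds in `O=[C:4]1[CH:2]=[C:1](C(F)(F)F)[C@@H:9]1C1CC1>>O=[C:4]=[CH:2]/[C:1](C(F)(F)F)=[CH:9]/C1CC1`. C4-C9 has to break. That is the one bond that goes. No new bond forms between atoms that were apart on the left. The rest is a change of order. C4-C2 rises to a double bond. C1-C9 rises to a double bond. C2-C1 drops to a single bond.

I check the left side. It is a four-membered ring. C4 carries the oxygen, C1 carries the trifluoromethyl group, and C9 carries the cyclopropyl ring and a drawn stereocentre. Now the right side. The ring is gone and the chain runs oxygen, C4, C2, C1, C9. C4 now has double bonds on both sides, and C9 has no stereocentre left.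

The step drawn here, read from left to right, is an electrocyclic ring opening of a cyclobutenone to a vinylketene.

That settles the structures. Now the energy. How high is the saddle point between these two structures? From which zero do I count it? Does the number stay put when I change the method on the same geometries? Where does the step end?

I fix the convention now: the level is ωB97M-V/def2-TZVP//B3LYP-D3(BJ)/def2-SVP in the gas phase, the energies are given in electronic energy and a barrier is counted from the reactant at its lowest located minimum, unless something else is named. The calculation gives the step a 27.2 kcal/mol barrier at ωB97M-V/def2-TZVP//B3LYP-D3(BJ)/def2-SVP in the gas phase, in electronic energy, above the reactant at its lowest located minimum.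

Next comes the starting point of the count. The path has a minimum of its own at its reactant end, and I take that as a second zero. From there the computed climb is a 27.1 kcal/mol barrier at ωB97M-V/def2-TZVP//B3LYP-D3(BJ)/def2-SVP in the gas phase, in electronic energy, above the minimum at the reactant end of the path.

Now I hold the geometries fixed and swap the method. On the geometries optimised at B3LYP-D3(BJ)/def2-SVP, the saddle point's and those of the minima on both sides, the barrier in electronic energy above the reactant at its lowest located minimum in the gas phase comes to 23.4 kcal/mol at B3LYP-D3(BJ)/def2-SVP, 26.1 kcal/mol at PBE0-D3(BJ)/def2-SVP, 28.8 kcal/mol at ωB97X-D/def2-SVP, 27.5 kcal/mol at ωB97X-D/def2-TZVP and 27.2 kcal/mol at ωB97M-V/def2-TZVP.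

I take the shifts one at a time, each against the method that made the geometries. My opening comparison runs like this: set against B3LYP-D3(BJ)/def2-SVP, PBE0-D3(BJ)/def2-SVP//B3LYP-D3(BJ)/def2-SVP raises the barrier, counted from the reactant at its lowest located minimum, by 2.7 kcal/mol; both barriers are in electronic energy in the gas phase. I go on to the next one: set against B3LYP-D3(BJ)/def2-SVP, ωB97X-D/def2-SVP//B3LYP-D3(BJ)/def2-SVP raises the barrier, counted from the reactant at its lowest located minimum, by 5.4 kcal/mol; both barriers are in electronic energy in the gas phase. The third comparison closes the set: set against B3LYP-D3(BJ)/def2-SVP, ωB97X-D/def2-TZVP//B3LYP-D3(BJ)/def2-SVP raises the barrier, counted from the reactant at its lowest located minimum, by 4.1 kcal/mol; both barriers are in electronic energy in the gas phase.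

That leaves the end of the path.

The step has a -2.6 kcal/mol reaction energy at ωB97M-V/def2-TZVP//B3LYP-D3(BJ)/def2-SVP in the gas phase, in electronic energy, between the minima at the two ends of the path.

The path shows a -5.3 kcal/mol reaction energy at B3LYP-D3(BJ)/def2-SVP in the gas phase, in electronic energy, between the minima at the two ends of the path.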